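What sits at the reacting atoms of `COC(=O)[C:7](C#N)=[N+:6]=[N-:1].COC[C:2](C)=[S:9]>>COC[C@:2]1(C)[N:1]=[N:6][C@@:7](C#N)(C(=O)OC)[S:9]1`? C7 carries an ester group and a cyano group, and it is bonded to N6, which is bonded to the terminal N1. C2 carries a methyl group and a methoxymethyl group, and it is double-bonded to S9. On the right, C7-S9 is a new bond and N1-C2 is a new bond, and a ring of five atoms closes through C2, N1, N6, C7 and S9. C7-N6 drops to a single bond, and S9-C2 drops to a single bond.

As drawn, from left to right, this step is a 1,3-dipolar cycloaddition of a diazo compound to a thiocarbonyl group.

How high is the saddle point of this step? A sceptic asks first what that question means: which kind of energy, counted from where, at which level? Any height needs those three answers. Unless something else is named, barriers are counted from the separated molecules and given in electronic energy, in the gas phase, at ωB97M-V/def2-TZVP//B3LYP-D3(BJ)/def2-SVP. On that convention, the step has a 13.5 kcal/mol barrier at ωB97M-V/def2-TZVP//B3LYP-D3(BJ)/def2-SVP in the gas phase, in electronic energy, above the separated molecules.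

Does that number survive a change in the kind of energy? Start with the vibrations of the molecules at rest. The calculation reaches a 14.4 kcal/mol barrier at ωB97M-V/def2-TZVP//B3LYP-D3(BJ)/def2-SVP in the gas phase, in electronic energy with zero-point energy, above the separated molecules. And with heat terms? The saddle point then carries a 14.0 kcal/mol barrier at ωB97M-V/def2-TZVP//B3LYP-D3(BJ)/def2-SVP in the gas phase, in enthalpy, above the separated molecules.

The next quantity needs a definition. The free energy of activation is the difference in free energy between the transition state and the starting molecules at a chosen temperature and standard state.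

What height does that definition give? The harmonic treatment brings a 28.1 kcal/mol barrier at ωB97M-V/def2-TZVP//B3LYP-D3(BJ)/def2-SVP in the gas phase, in free energy (harmonic, 1 atm), above the separated molecules. What of the low vibrational modes, handled on their own terms? That treatment brings a 28.8 kcal/mol barrier at ωB97M-V/def2-TZVP//B3LYP-D3(BJ)/def2-SVP in the gas phase, in free energy (low modes after Grimme, 1 atm), above the separated molecules. One choice remains open here, the standard state. With it reset, the harmonic treatment comes to a 26.2 kcal/mol barrier at ωB97M-V/def2-TZVP//B3LYP-D3(BJ)/def2-SVP in the gas phase, in free energy (harmonic, 1 M), above the separated molecules. The low-mode treatment, on the same reset, comes to a 26.9 kcal/mol barrier at ωB97M-V/def2-TZVP//B3LYP-D3(BJ)/def2-SVP in the gas phase, in free energy (low modes after Grimme, 1 M), above the separated molecules.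

Does the height also depend on the method? Keep the geometries and change only the level. On the geometries optimised at B3LYP-D3(BJ)/def2-SVP, the saddle point's and those of the minima on both sides, the barrier in electronic energy above the separated molecules in the gas phase comes to 7.5 kcal/mol at B3LYP-D3(BJ)/def2-SVP, 7.0 kcal/mol at PBE0-D3(BJ)/def2-SVP, 10.7 kcal/mol at PBE0-D3(BJ)/def2-TZVP and 13.5 kcal/mol at ωB97M-V/def2-TZVP. What does each change amount to, taken one at a time against the level of the geometries? For the first comparison, with B3LYP-D3(BJ)/def2-SVP as the reference, PBE0-D3(BJ)/def2-SVP//B3LYP-D3(BJ)/def2-SVP moves the barrier, counted from the separated molecules, by no more than 0.5 kcal/mol, in electronic energy in the gas phase: the two values count as about the same. For the second, with B3LYP-D3(BJ)/def2-SVP as the reference, PBE0-D3(BJ)/def2-TZVP//B3LYP-D3(BJ)/def2-SVP gives a barrier, counted from the separated molecules, that is 3.2 kcal/mol higher, in electronic energy in the gas phase.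

Where does the step lead? The ring closure shows a -8.9 kcal/mol reaction energy at B3LYP-D3(BJ)/def2-SVP in the gas phase, in electronic energy, between the minima at the two ends of the path. The path shows a -16.0 kcal/mol reaction energy at ωB97M-V/def2-TZVP//B3LYP-D3(BJ)/def2-SVP in the gas phase, in electronic energy, between the minima at the two ends of the path.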